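`O=[C:6]=[CH:4]Cl.CO[C:7](C)=[C:8]=O>>CO[C@@:7]1(C)[C:6](=O)[C@H:4](Cl)[C:8]1=O`

`O=[C:6]=[CH:4]Cl.CC[C:7](C)=[C:8]=O>>CC[C@@:7]1(C)[C:6](=O)[C@H:4](Cl)[C:8]1=O`

Taken from left to right as drawn, the one reaction is a [2+2] cycloaddition of two ketenes to a cyclobutane-1,3-dione and so is the other.

The methoxy member and the ethyl member share one left-hand molecule, a ketene in which C4 bears chlorine and hydrogen and C6 is the carbonyl carbon. The second left-hand molecule is also a ketene in both, with C8 as its carbonyl carbon and C7 at the other end of its carbon-carbon double bond; C7 carries a methyl group and one other substituent. On the right-hand side of each reaction stands a single molecule with a four-membered carbon ring and two ketone groups. The ring runs C4, C6, C7, C8 and closes back to C4, with a carbonyl oxygen on C6 and on C8. The right-hand side has two bonds that the left-hand side has not: C4-C8 forms and C6-C7 forms. C4-C6 drops to a single bond, and C7-C8 drops to a single bond. The one changed group is the other substituent on C7: a methoxy group, bound through its oxygen, in the methoxy member, and an ethyl group, bound through its methylene carbon, in the ethyl member. On each side of both reactions this group sits directly on C7, an atom whose bonds change.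

Lower means more negative or less positive, and a lower member is named only where the two differ by more than 1.0 kcal/mol; for both members the reaction energy is taken between the separate, relaxed molecules of the two sides, right-hand side less left-hand side; neither kind of energy has structures of its own: structures and harmonic frequencies are those of B3LYP-D3(BJ)/def2-SVP; what is compared throughout is the reaction energy at B3LYP-D3(BJ)/def2-SVP in the gas phase; each free energy is that of ideal gases at 1 atm and 298.15 K; a product that is one molecule has less free motion than the two reactants had, and only the free energy counts that loss of entropy.

The methoxy member has a reaction energy of -39.0 kcal/mol in electronic energy, the ethyl member one of -34.7 kcal/mol; the difference comes to 4.3 kcal/mol, and the lower value belongs to the methoxy member.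

The reaction energies in free energy are -22.1 kcal/mol (the methoxy member) and -18.5 kcal/mol (the ethyl member): the methoxy member is lower in reaction energy by 3.6 kcal/mol.

The difference, the ethyl member's reaction energy less the methoxy member's, is what a formal exchange would cost or give: the ethyl member's reaction forwards together with the methoxy member's backwards.

The methoxy member's reaction energy shifts by +16.9 kcal/mol between electronic energy and free energy; the ethyl member's shifts by +16.2 kcal/mol; that takes the difference from +4.3 kcal/mol to +3.6 kcal/mol: a change of 0.7 kcal/mol.

Within the class (31 counted pairs from 32 reactions), by size, reaction energies shift by 16.9 kcal/mol in the median and differences change by 0.5 kcal/mol; eight in ten differences change by no more than 0.8 kcal/mol; for the 25 pairs that can be ranked in electronic energy, the ranking in free energy is the same in 24, reversed in none and too close to call in 1; this pair is part of that count.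

For a pair of the class that was not counted, carry the difference in electronic energy over unchanged; eight times out of ten the difference in free energy lies within 0.8 kcal/mol of that; the lower member stays the lower in 24 of 25 pairs that can be ranked; the 0.5 kcal/mol of a difference compares with 16.9 kcal/mol for a reaction energy on its own: at least double; the 0.8 kcal/mol reflects how the differences scatter, not how accurate the harmonic treatment is.

Carried over unchanged, this pair's difference would be off by 0.7 kcal/mol, within the 0.8 kcal/mol allowed; in electronic energy as in free energy, the lower reaction energy belongs to the methoxy member.

How often such an estimate holds was counted on some computed cases of the class; for further cases it may hold less often.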